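Student: How high is the barrier of this step, and how far does that number depend on the level of theory?

Tutor: Start with the bonds, read off the drawing `F/[CH:7]=[CH:4]/[CH:3]=[CH2:2].C1CC([CH:9]=[O:6])C1>>F[C@@H:7]1[CH:4]=[CH:3][CH2:2][O:6][C@H:9]1C1CCC1`: C7-C9 and C2-O6 have to be made. In the same step C9-O6 drops to a single bond, as do C7-C4 and C3-C2, and C4-C3 rises to a double bond. Read the product and you see a ring holding C2, C3, C4, C7, C9 and O6, with fluorine on C7 and the cyclobutyl group on C9. The step drawn here, read from left to right, is a hetero-Diels-Alder reaction of a diene with a heterodienophile.

The saddle point and the minima on both sides were optimised at B3LYP-D3(BJ)/def2-SVP, and that is the level the geometries belong to. Every other level below is a single point on those geometries. At the saddle point the reacting atoms form a ring of six atoms, and its shape is exo.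

Three questions are open. How high is the barrier on these geometries? How far does the number differ at another level? Does the reaction energy differ from level to level as well?

Unless something else is named, barriers are counted from the separated molecules and given in electronic energy, in the gas phase, at B3LYP-D3(BJ)/def2-SVP. For the step itself the calculation finds a barrier that comes to 21.2 kcal/mol in electronic energy above the separated molecules at B3LYP-D3(BJ)/def2-SVP in the gas phase. For the whole step there is then a -27.2 kcal/mol reaction energy in electronic energy between the separate, relaxed molecules of the two sides at B3LYP-D3(BJ)/def2-SVP in the gas phase.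

What does another basis set do on the same geometries? The first single point swaps the basis set and has a barrier that comes to 20.2 kcal/mol in electronic energy above the separated molecules at B3LYP-D3(BJ)/6-31G(d)//B3LYP-D3(BJ)/def2-SVP in the gas phase. Beside it stands a -27.2 kcal/mol reaction energy in electronic energy between the separate, relaxed molecules of the two sides at B3LYP-D3(BJ)/6-31G(d)//B3LYP-D3(BJ)/def2-SVP in the gas phase. Going from B3LYP-D3(BJ)/def2-SVP to B3LYP-D3(BJ)/6-31G(d)//B3LYP-D3(BJ)/def2-SVP, in electronic energy in the gas phase, moves the barrier, counted from the separated molecules, by 1.0 kcal/mol: the two values count as about the same.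

The second single point uses a further basis set and has a barrier that comes to 25.4 kcal/mol in electronic energy above the separated molecules at B3LYP-D3(BJ)/def2-TZVP//B3LYP-D3(BJ)/def2-SVP in the gas phase. The same single point carries a -20.3 kcal/mol reaction energy in electronic energy between the separate, relaxed molecules of the two sides at B3LYP-D3(BJ)/def2-TZVP//B3LYP-D3(BJ)/def2-SVP in the gas phase. Going from B3LYP-D3(BJ)/def2-SVP to B3LYP-D3(BJ)/def2-TZVP//B3LYP-D3(BJ)/def2-SVP, in electronic energy in the gas phase, raises the barrier, counted from the separated molecules, by 4.2 kcal/mol.

And with another functional as well as another basis set, what stands there? The last single point replaces both and has a barrier that comes to 27.2 kcal/mol in electronic energy above the separated molecules at ωB97X-D/6-311+G(d,p)//B3LYP-D3(BJ)/def2-SVP in the gas phase. Beside it stands a -27.6 kcal/mol reaction energy in electronic energy between the separate, relaxed molecules of the two sides at ωB97X-D/6-311+G(d,p)//B3LYP-D3(BJ)/def2-SVP in the gas phase. Going from B3LYP-D3(BJ)/def2-SVP to ωB97X-D/6-311+G(d,p)//B3LYP-D3(BJ)/def2-SVP, in electronic energy in the gas phase, raises the barrier, counted from the separated molecules, by 6.0 kcal/mol.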